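`C=[CH:2][CH:5]=O.C[CH:8](C)C`

Look at the ring of four atoms in which the bonds change: C2, C5, C8 and H8. You have it in the reaction as drawn, `C=[CH:2][CH:5]=O.C[CH:8](C)C>>C[C:8](C)(C)[CH:5]=O.C=[CH2:2]`.

Take the partners in turn. In `C=[CH:2][CH:5]=O`, C5 is the carbon of the aldehyde group, bearing its oxygen, and a single bond joins it to C2, the inner carbon of the vinyl group. In `C[CH:8](C)C`, C8 is the central carbon, carrying three methyl groups and the hydrogen H8.

Now compare the two sides of the arrow. C8-H8 breaks, and C5-C2 breaks. H8-C2 forms, and C8-C5 forms. So the aldehyde group moves from C2 onto C8, and H8 moves from C8 onto C2. That gives `C[C:8](C)(C)[CH:5]=O`, where C8 carries the aldehyde group, and `C=[CH2:2]`, which is the vinyl group with the former H8 on C2. Go round the ring and you see that each of its four atoms gives up one partner and takes on another.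

What do you need to find out? Where along the path does the transition state lie? How high is it? Do the bonds change together or one after the other?

You will need two conventions for the numbers to come. For the energies, unless something else is named, an energy here is an electronic energy at B3LYP-D3(BJ)/def2-SVP in the gas phase, and a barrier is counted from the complex of the two partners. For the bonds, the bond orders are of Wiberg's kind, in the IAO basis.

Now walk the path from the reactant end. Read the four ring bonds one by one at our opening point, and keep an eye on the two contacts that are to become bonds. At 1% of the stretch of the path in which the bonds change the electronic energy at B3LYP-D3(BJ)/def2-SVP in the gas phase is 18.6 kcal/mol above the complex of the two partners, with H8-C2 at 2.08 Å (bond order 0.01), C8-C5 at 2.61 Å (0.03), C8-H8 at 1.08 Å (0.82), C5-C2 at 1.49 Å (1.01).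

Where is the top of the climb? The transition state comes at 58% of the stretch of the path in which the bonds change, and judged by how far the bond changes have come, the transition state is central. What does the ring look like up there? Read the same four bonds again. At 58% of the stretch of the path in which the bonds change the electronic energy at B3LYP-D3(BJ)/def2-SVP in the gas phase is 82.2 kcal/mol above the complex of the two partners, with H8-C2 at 1.38 Å (bond order 0.31), C8-C5 at 1.94 Å (0.47), C8-H8 at 1.54 Å (0.18), C5-C2 at 1.81 Å (0.52).

How high is that, then? The climb to the saddle point comes out as a barrier in electronic energy above the complex of the two partners at B3LYP-D3(BJ)/def2-SVP in the gas phase that comes to 82.2 kcal/mol. Next to it stands a barrier in electronic energy above the complex of the two partners at ωB97M-V/def2-TZVP//B3LYP-D3(BJ)/def2-SVP in the gas phase that comes to 83.0 kcal/mol.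

So do the bonds change together or one after the other? Take the two carbon-carbon bonds. Along the path C5-C2 and C8-C5 change together. And the two bonds to H8? C8-H8 reaches half of its change at 50% of the stretch of the path in which the bonds change, and H8-C2 reaches half of its change at 62% of that stretch. What about the path as a whole, how many stages does it have? The path runs in one stage.

Now go on beyond the saddle point and read the ring once more, with H8 between C2 and C8, and C5 between C2 and C8. At 74% of the stretch of the path in which the bonds change the electronic energy at B3LYP-D3(BJ)/def2-SVP in the gas phase is 62.6 kcal/mol above the complex of the two partners, with H8-C2 at 1.10 Å (bond order 0.72), C8-C5 at 1.80 Å (0.76), C8-H8 at 1.88 Å (0.02), C5-C2 at 1.99 Å (0.25). At 74% of that stretch the path is not yet at its end: the energy there lies 59.8 kcal/mol above the minimum at the product end of the path. The calculation gives a 2.8 kcal/mol reaction energy in electronic energy between the minima at the two ends of the path at B3LYP-D3(BJ)/def2-SVP in the gas phase.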